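`C/[CH:4]=[CH:8]/[CH2:1][O:9]/[CH:2]=[CH:3]/C1CC1>>C[C@H:4]([CH:8]=[CH2:1])[C@@H:3](C1CC1)[CH:2]=[O:9]`

`C/[CH:4]=[CH:8]/[CH2:1][O:9]/[CH:2]=[CH:3]/C(=O)C(F)(F)F>>C[C@@H:4]([CH:8]=[CH2:1])[C@H:3](C(=O)C(F)(F)F)[CH:2]=[O:9]`

One class holds both reactions shown: taken from left to right as drawn, either one is a Claisen-type [3,3]-sigmatropic rearrangement of an allyl vinyl or allyl aryl ether, sulfide or amine.

The same labelled atoms carry the bond changes in both reactions. On the left-hand side of each stands an open-chain ether: O9 joins C1 of an allyl chain, with its double bond between C8 and C4 and a methyl group on C4, to C2 of a vinyl unit, with its double bond between C2 and C3. On the right-hand side of each stands an open-chain aldehyde that also carries a terminal alkene. C3-C4 forms, a bond that the left-hand side lacks. O9-C1 breaks, so O9 remains bonded to C2 alone. C2-O9 rises to a double bond, the carbonyl of the aldehyde, and C1-C8 rises to a double bond, the terminal alkene. C3-C2 drops to a single bond, and C8-C4 drops to a single bond. The one group changed is the one on C3: a cyclopropyl ring in the cyclopropyl member, a trifluoroacetyl group in the trifluoroacetyl member. In both members and on both sides, this group is bonded directly to C3, an atom whose bonds change. On the right-hand side, C3 is bonded to C2 and C4 as well.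

Only the kind of energy changes; level and medium stay B3LYP-D3(BJ)/def2-SVP and the gas phase; right-hand side less left-hand side, taken between the reactant and the product, each at its lowest located minimum: that is either member's reaction energy; a difference of 1.0 kcal/mol or less is too close to call; above that, the lower reaction energy is the more negative or less positive one; the structures of reactants and products were optimised once, at B3LYP-D3(BJ)/def2-SVP, and their harmonic frequencies come from that level too; in the free energies the temperature is 298.15 K and each molecule is an ideal gas at 1 atm.

In electronic energy the reaction energy of the cyclopropyl member is -13.4 kcal/mol and that of the trifluoroacetyl member -3.5 kcal/mol: a difference of 9.9 kcal/mol, and the cyclopropyl member lies lower.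

For the reaction energy in free energy the calculation returns -13.0 kcal/mol for the cyclopropyl member and -3.4 kcal/mol for the trifluoroacetyl member; the two differ by 9.6 kcal/mol, with the cyclopropyl member the lower.

The difference, the trifluoroacetyl member's reaction energy less the cyclopropyl member's, is what a formal exchange would cost or give: the trifluoroacetyl member's reaction forwards together with the cyclopropyl member's backwards.

The shifts from electronic energy to free energy are +0.4 kcal/mol (the cyclopropyl member) and +0.1 kcal/mol (the trifluoroacetyl member); the difference reads +9.9 kcal/mol in electronic energy and +9.6 kcal/mol in free energy and so changes by 0.3 kcal/mol.

From 1,515 reactions of this class 1,477 pairs were formed and counted: the median shift of a reaction energy is 0.7 kcal/mol in size, the median change of a difference 0.6 kcal/mol; eight in ten differences change by 1.2 kcal/mol or less; for the 1,083 pairs that can be ranked in electronic energy, the ranking in free energy is the same in 939, reversed in none and too close to call in 144; that count includes this pair.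

For one more pair from the class, take the difference in free energy to be its value in electronic energy: within 1.2 kcal/mol of that value eight times out of ten; the lower member stays the lower in 939 of 1,083 pairs that can be ranked; one reaction energy alone shifts by 0.7 kcal/mol in the median, more than the 0.6 kcal/mol of a difference but short of double; the counts compare one setting with the other and give no verdict on the harmonic treatment.

This pair's own difference changes by 0.3 kcal/mol between the two settings, within the rule's 1.2 kcal/mol; the ranking is the same both times: the cyclopropyl member lies lower in electronic energy and in free energy.

How often such an estimate holds was counted on some computed cases of the class; for further cases it may hold less often.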